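How high is the barrier of this step, when one saddle point can be quoted as several different numbers?

Start with the drawing: `O=C[C:9]([CH:6]=[CH2:5])=[CH2:2].COC(=O)C[CH:7]=[O:3]>>COC(=O)C[C@@H:7]1[CH2:2][C:9](C=O)=[CH:6][CH2:5][O:3]1`. In the first molecule a formyl group sits on C9, whose neighbours are the methylene end C2 and C6, and C6 carries the second methylene end C5. In the second molecule C7 is an aldehyde carbon double-bonded to O3, and the methylene on C7 carries the methyl ester group. Two bonds form, C2-C7 and C5-O3. C2-C9, C6-C5 and C7-O3 each drop to a single bond, and C9-C6 rises to a double bond. As drawn, from left to right, this step is a hetero-Diels-Alder reaction of a diene with a heterodienophile. The transition state is the exo one, and its reacting atoms form a ring of six atoms.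

The forecaster reasoned that the formyl group on C9 would draw electron density out of the diene. It reasoned that the aldehyde would itself be an electron-poor partner, so the pairing should lack strong stabilization. The forecaster expected the carbon-oxygen double bond to be reluctant to give up its pi bond without a catalyst. It reasoned that two pi bonds would become two sigma bonds, and that losing a strong carbonyl pi bond would shrink the gain. The forecaster expected the step to run clearly downhill with conjugation retained.

One convention comes first: unless the sentence names something else, read every energy as electronic energy at ωB97M-V/def2-TZVP on geometries from B3LYP-D3(BJ)/def2-SVP in the gas phase and every barrier as measured from the separated molecules. The calculation gives this saddle point a 24.4 kcal/mol barrier in electronic energy above the separated molecules at ωB97M-V/def2-TZVP//B3LYP-D3(BJ)/def2-SVP in the gas phase. The blind forecast of 27.0 kcal/mol for the barrier in electronic energy above the separated molecules at ωB97M-V/def2-TZVP//B3LYP-D3(BJ)/def2-SVP in the gas phase turned out 2.6 kcal/mol too high.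

Now go through the other kinds of energy. With zero-point energy included, the step has a 26.3 kcal/mol barrier in electronic energy with zero-point energy above the separated molecules at ωB97M-V/def2-TZVP//B3LYP-D3(BJ)/def2-SVP in the gas phase. Enthalpy comes next, with a 25.4 kcal/mol barrier in enthalpy above the separated molecules at ωB97M-V/def2-TZVP//B3LYP-D3(BJ)/def2-SVP in the gas phase. Free energy then brings a 39.7 kcal/mol barrier in free energy (harmonic, 1 atm) above the separated molecules at ωB97M-V/def2-TZVP//B3LYP-D3(BJ)/def2-SVP in the gas phase.

In the treatment after Grimme, each vibration's entropy lies between that of a harmonic oscillator and that of a free rotor, the softer the vibration the closer to the rotor, while zero-point energy and enthalpy stay harmonic. That treatment yields a 40.5 kcal/mol barrier in free energy (low modes after Grimme, 1 atm) above the separated molecules at ωB97M-V/def2-TZVP//B3LYP-D3(BJ)/def2-SVP in the gas phase. A change of standard state brings a 37.8 kcal/mol barrier in free energy (harmonic, 1 M) above the separated molecules at ωB97M-V/def2-TZVP//B3LYP-D3(BJ)/def2-SVP in the gas phase. Both changes at once bring a 38.6 kcal/mol barrier in free energy (low modes after Grimme, 1 M) above the separated molecules at ωB97M-V/def2-TZVP//B3LYP-D3(BJ)/def2-SVP in the gas phase.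

Where does the step lead? The path ends with a reaction energy of -29.9 kcal/mol in electronic energy between the minima at the two ends of the path at ωB97M-V/def2-TZVP//B3LYP-D3(BJ)/def2-SVP in the gas phase. It also carries a reaction energy of -26.6 kcal/mol in electronic energy between the minima at the two ends of the path at B3LYP-D3(BJ)/def2-SVP in the gas phase. The step shows a reaction energy of -34.1 kcal/mol in electronic energy between the separate, relaxed molecules of the two sides at ωB97M-V/def2-TZVP//B3LYP-D3(BJ)/def2-SVP in the gas phase. The blind forecast of -20.0 kcal/mol for the reaction energy in electronic energy between the separate, relaxed molecules of the two sides at ωB97M-V/def2-TZVP//B3LYP-D3(BJ)/def2-SVP in the gas phase turned out 14.1 kcal/mol too high.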